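`CC(C)[C:8](/[CH:5]=[N:3]/C)=[N+:6]=[N-:9]`

An isopropyl group sits on C8, a hydrogen on C5 and a methyl group on N3 in the reaction as drawn: `CC(C)[C:8](/[CH:5]=[N:3]/C)=[N+:6]=[N-:9]>>CC(C)[c:8]1[cH:5][n:3](C)[n:9][n:6]1`. N6 and N9 are the two nitrogens of the diazo unit on C8, and each is bonded to its neighbours alone. The step drawn here, read from left to right, is a ring closure of an alpha-diazoimine to a 1,2,3-triazole.

Start at the reactant, `C/[N:3]=[CH:5]/[C:8](=[N+:6]=[N-:9])C(C)C`. It is an open chain, and its reacting atoms lie in a row: N9, N6, C8, C5, N3. N9 stands at one end, bonded to N6 alone and drawn with a formal minus charge. N6 is the central diazo nitrogen, drawn with a formal plus charge and with double bonds to N9 and to C8. C8 is a carbon with three neighbours: N6, C5 and the branching carbon of the isopropyl group. C5 is the imine carbon, joined to C8 by a single bond and to N3 by a double bond. N3 is the imine nitrogen and carries the methyl group at the other end of the row.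

The product, `CC(C)[c:8]1[cH:5][n:3](C)[n:9][n:6]1`, is a five-membered ring of two carbons and three nitrogens. Going round it, one meets C8, C5, N3, N9, N6 and then C8 again. The two ends of the row have met, so N3-N9 forms. That is the one new bond in the drawing, and nothing is drawn as broken. C5-C8 rises to a double bond. N3-C5 drops to a single bond, and so does N6-C8. N6 stays bonded to N9 in both drawings, and the formal charges of the reactant are gone from the product. The groups stay where they were: the isopropyl group on C8, the hydrogen on C5, the methyl group on N3. In the ring, that places the methyl-bearing N3 right beside N9, and C5 with its hydrogen between C8 and N3.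

A bond's progress is the share made of its change in Wiberg bond order from end to end of the path; the energies, electronic, in the gas phase, at B3LYP-D3(BJ)/def2-SVP, count from the minimum at the reactant end of the path. The barrier comes to 7.8 kcal/mol, the reaction energy to -24.6 kcal/mol. The saddle point in numbers: N3-N9 2.29 Å (bond order 0.31). The forming bond has come 20% of its way at the saddle point; the 54 steps of its class computed alike show a median of 20%, eight of ten between 16% and 23%: this step lies inside that span. Of these steps the half with a reaction energy of -22.4 kcal/mol or under has its saddle points at a median of 19%, the other half at 21%: in this class the bonds have come less far at the saddle points of the more downhill steps; this step is of the more downhill half. Three classes, computed alike and ordered by their median reaction energies, each with that median and, behind it, the median of how far the bonds have come at its saddle points: 1,461 steps of the kind a 1,3-dipolar cycloaddition of a nitrile oxide to an alkene: -34.6 kcal/mol, 26%; this step's own class, 54 steps: -22.4 kcal/mol, 20%; 408 steps of the kind a cheletropic loss of sulfur dioxide from a 3-sulfolene to a diene: +1.1 kcal/mol, 54%. At the more reliable ωB97M-V/def2-TZVP the median reaction energy for the 1,3-dipolar cycloaddition of a nitrile oxide to an alkene would be about -45 kcal/mol in place of -34.6 kcal/mol. At ωB97M-V/def2-TZVP the median reaction energy for the cheletropic loss of sulfur dioxide from a 3-sulfolene to a diene would be about +14 kcal/mol in place of +1.1 kcal/mol.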